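Exam question: follow the step `C[Se:3]c1ccc(F)cc1.C[C:1](=[O:7])[O:5][OH:4]>>C[Se@@:3](c1ccc(F)cc1)=[O:4].C[C:1]([OH:7])=[O:5]` from the drawn structures to its barrier and its end point.

Which of the two bonds that O4 must lose has moved at the saddle point, and which has stayed put?

As drawn, from left to right, this step is an oxidation of a selenide to the selenoxide by a peracid. Partner A is `C[Se:3]c1ccc(F)cc1`, which bears Se3, and partner B is `C[C:1](=[O:7])[O:5][OH:4]`, which bears C1, O4, O5, O7 and H4. In partner A, Se3 carries a methyl group and a fluorinated benzene ring, and it has no bond to oxygen. In partner B, O4 carries H4 and is joined to O5, and O5 sits on the carbonyl carbon C1, whose double bond goes to O7. Reading the two sides of the arrow, two bonds form, Se3-O4 and H4-O7, and two break, O4-H4 and O4-O5. On the carbon, C1-O7 drops to a single bond and O5-C1 rises to a double bond. Two further questions stay open: does H4 leave O4 while the selenium attaches, and which partner gives electrons?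

The optimised transition state has lengths of 2.30 Å for Se3-O4 and 1.71 Å for H4-O7 and 1.00 Å for O4-H4 and 1.78 Å for O4-O5 at the transition state. How far has each bond come? By bond order is meant the Wiberg bond order in the IAO basis, by charge the IAO charge, at B3LYP-D3(BJ)/def2-SVP. For the two bonds at O4, O4-O5 stands at 43% of its change in bond order at the transition state, and O4-H4 stands at 6% of its change in bond order. For the two new bonds, Se3-O4 stands at 35% of its change in bond order, and H4-O7 stands at 9% of its change in bond order. On the sequence of events, along the path O4-O5 changes before O4-H4, and along the path H4-O7 and O4-H4 change together.

Where between reactant and product does this structure lie? On average the four forming and breaking bonds stand at 23% of their change in bond order at the transition state, and the transition state is early. The path has a single stage.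

Now the electrons. Partner A has given up 0.39 e of charge at the transition state, and the calculation shows Se3 with a charge of 0.20 e at the reactant end of the path and Se3 with a charge of 0.46 e at the transition state. And the frontier orbitals of the two molecules? The gap from the HOMO of partner B to the LUMO of partner A at B3LYP-D3(BJ)/def2-SVP, 7.1 eV, is larger than the gap from the HOMO of partner A to the LUMO of partner B at B3LYP-D3(BJ)/def2-SVP, 5.2 eV.

What does it cost to bend each partner into its shape at the saddle point? For the energies, the level is ωB97M-V/def2-TZVP//B3LYP-D3(BJ)/def2-SVP in the gas phase, the energies are given in electronic energy and a barrier is counted from the complex of the two partners, unless something else is named. In the calculation, the electronic distortion energy of partner B at B3LYP-D3(BJ)/def2-SVP in the gas phase, 21.3 kcal/mol, is larger than that of partner A, 0.5 kcal/mol. Against this cost stands an electronic interaction energy of -20.1 kcal/mol between the two distorted partners at the transition state at B3LYP-D3(BJ)/def2-SVP in the gas phase.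

How high is the step itself? The climb from the complex is a barrier that comes to 20.2 kcal/mol in electronic energy above the complex of the two partners at ωB97M-V/def2-TZVP//B3LYP-D3(BJ)/def2-SVP in the gas phase. Where does the step end? The path closes with a -36.8 kcal/mol reaction energy in electronic energy between the minima at the two ends of the path at ωB97M-V/def2-TZVP//B3LYP-D3(BJ)/def2-SVP in the gas phase.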